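`COC(=O)[c:3]1nc[cH:9][n:5][n:8]1.c1csc([C:7]#[CH:6])c1`

The bonds to be made, C3-C6 and C9-C7, and the bonds to be broken, C3-N8 and N5-C9, stand in this drawing of the step: `COC(=O)[c:3]1nc[cH:9][n:5][n:8]1.c1csc([C:7]#[CH:6])c1>>COC(=O)[c:3]1nc[cH:9][c:7](-c2cccs2)[cH:6]1.[N:5]#[N:8]`. The step drawn here, read from left to right, is a Diels-Alder reaction of a triazine or pyridazine with an alkyne in which dinitrogen leaves in the same kinetic step. From the saddle point the path followed at this level leads down to the aromatic ring and dinitrogen and passes the bicyclic adduct's geometry without stopping at a minimum. On the left stands a triazine, a six-membered ring of three nitrogen atoms and three carbon atoms. Going round it from C3, one meets N8, N5, C9, an unlabelled carbon and an unlabelled nitrogen, which is bonded back to C3. C3 carries a methyl ester group, and C9 carries one hydrogen. Its partner on that side is a terminal alkyne: C6 bears one hydrogen, and C7, triple-bonded to C6, carries a thiophene ring through the ring carbon next to sulfur. C3 and C9 stand across the triazine ring from each other. C6, the hydrogen-bearing end of the alkyne, is the partner of C3, and C7, the end with the thiophene ring, is the partner of C9. With C3-N8 and N5-C9 gone, N5 and N8 are one of the products, dinitrogen, a molecule of two atoms joined by a triple bond. The remaining product is a pyridine, a six-membered ring with a single nitrogen atom. Its nitrogen is the unlabelled one of the triazine, and C6 and C7 are neighbours in this ring, between C3 and C9, where N8 and N5 stood. The thiophene ring on C7 stands opposite that nitrogen, and the ester group stands next to it. A reaction energy is the difference between the separate, relaxed molecules of the two sides; electronic energies in the gas phase are used throughout; the geometries come from B3LYP-D3(BJ)/def2-SVP and stay the same at both levels. This step's reaction energy is -105.7 kcal/mol at M06-2X/def2-TZVP and -106.8 kcal/mol at ωB97M-V/def2-TZVP: the reaction energy shifts by -1.1 kcal/mol. For this class (156 counted steps), the median shift is -1.3 kcal/mol, with eight of ten between -2.0 kcal/mol and -0.8 kcal/mol; this step is among those counted and lies inside that span. With a further step of this class in hand, take 1.3 kcal/mol off its reaction energy at M06-2X/def2-TZVP to estimate the one at ωB97M-V/def2-TZVP, usually to within 0.7 kcal/mol, as far as that span reaches from the median; such a margin covers the move from one level to the other and says nothing of the error left at the second. On this step: -105.7 kcal/mol less 1.3 kcal/mol gives -107.0 kcal/mol; at ωB97M-V/def2-TZVP the calculation gives -106.8 kcal/mol; the difference, 0.2 kcal/mol, is inside the margin.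

How often such an estimate holds was counted on some computed cases of the class; for further cases it may hold less often.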